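`N#[C:8][CH2:4]/[N:5]=[N:6]/N`

Two bonds carry this step. N6-C8 forms and C4-C8 breaks. I start from `N#[C:8][CH2:4]/[N:5]=[N:6]/N` and want `N#[C:8][N:6](N)[N:5]=[CH2:4]`.

I read the connectivity. C8 is the carbon of the cyano group. In the reactant it hangs on the methylene carbon C4. C4 is bonded to N5, and N5 is doubly bonded to N6. N6 carries the amino group. In the product the cyano group stands on N6 and C4 is a terminal methylene.

The cyano group leaves one end of the chain C4, N5, N6 and lands on the other end. The two inner bonds have to answer that. C4-N5 rises to a double bond. N6-N5 drops to a single bond. The valences close again. Good, I commit to that.

What does the saddle point look like? The reacting atoms are C8, C4, N5 and N6. At the transition state they form a ring of four atoms, with C8 held between C4 and N6.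

Now I need energies, and a convention for them. Here energies are given in electronic energy at B3LYP-D3(BJ)/def2-SVP in the gas phase, unless something else is named, and a barrier is counted from the minimum at the reactant end of the path. The geometries come from that level, the saddle point and the minima on both sides alike. Each of the two remaining levels is a single point on those geometries.

How high is the barrier at the geometry's own level? What do the other two levels give for it?

One sentence holds all three values: on the geometries optimised at B3LYP-D3(BJ)/def2-SVP, the saddle point's and those of the minima on both sides, the barrier in electronic energy above the minimum at the reactant end of the path in the gas phase comes to 72.1 kcal/mol at B3LYP-D3(BJ)/def2-SVP, 77.1 kcal/mol at M06-2X/def2-TZVP and 76.7 kcal/mol at ωB97M-V/def2-TZVP.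

Next the shifts against the geometry's own level, one level at a time. For the M06-2X single points, going from B3LYP-D3(BJ)/def2-SVP to M06-2X/def2-TZVP//B3LYP-D3(BJ)/def2-SVP, in electronic energy in the gas phase, raises the barrier, counted from the minimum at the reactant end of the path, by 5.0 kcal/mol. For the second set of single points, going from B3LYP-D3(BJ)/def2-SVP to ωB97M-V/def2-TZVP//B3LYP-D3(BJ)/def2-SVP, in electronic energy in the gas phase, raises the barrier, counted from the minimum at the reactant end of the path, by 4.6 kcal/mol.

And where does the product end lie? At the geometry's own level I find a reaction energy in electronic energy between the minima at the two ends of the path at B3LYP-D3(BJ)/def2-SVP in the gas phase that comes to 19.3 kcal/mol. The M06-2X single points return a reaction energy in electronic energy between the minima at the two ends of the path at M06-2X/def2-TZVP//B3LYP-D3(BJ)/def2-SVP in the gas phase that comes to 21.1 kcal/mol. The remaining level yields a reaction energy in electronic energy between the minima at the two ends of the path at ωB97M-V/def2-TZVP//B3LYP-D3(BJ)/def2-SVP in the gas phase that comes to 22.8 kcal/mol.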